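Question: in the step `C/[CH:1]=[C:5](/C)N.C[CH2:3][CH:4]=O>>C[CH:1]([C:5](C)(N)[CH:4]=O)[CH2:3]C`, which bonds change, and what does the calculation give for its barrier? Its class: steps of two public data sets, computed anew, in which bonds between the same elements form, break and change their order in the same pattern. C3-C1 forms, C4-C5 forms, C3-C4 breaks and C5-C1 drops to a single bond. Four carbon atoms carry every one of these changes: C1 and C5 from the enamine, C3 and C4 from the aldehyde. The enamine is a four-carbon chain with its double bond between C1 and C5. C1 carries one hydrogen and a methyl group; C5 carries a methyl group and an amino group. The aldehyde is propanal. C4 is its carbonyl carbon, with one hydrogen and a double bond to oxygen; C3 is the methylene carbon beside it, with a methyl group as its other neighbour. The bond that breaks lies between the formyl group, C4 with its hydrogen and oxygen, and the ethyl group, C3 with its methyl group. No hydrogen changes its carbon in the drawn structures: C1 keeps one, C3 two and C4 one. The carbon-oxygen double bond and the amino group stand unchanged on both sides of the arrow. At the saddle point the reacting atoms C1, C3, C4 and C5 form a ring of four atoms. New in the product are the two carbon-carbon bonds: C1 now bears the ethyl group along with its hydrogen and methyl group, and C5 bears the formyl group along with its methyl and amino groups, with C1 and C5 joined by a single bond. Both barriers are electronic energies in the gas phase, counted from the separated molecules, on geometries from B3LYP-D3(BJ)/def2-SVP. At M06-2X/def2-TZVP this step's barrier is 65.7 kcal/mol, at ωB97M-V/def2-TZVP 65.5 kcal/mol: a move by -0.2 kcal/mol. Over 189 steps of the class, computed alike, that change has a median of +0.1 kcal/mol; its middle eight tenths run from -1.0 kcal/mol to +1.5 kcal/mol: this step lies inside that span. The class's median move, +0.1 kcal/mol, is small: what counts on a next step of this class computed alike is the allowance: the barrier at M06-2X/def2-TZVP with the median added came within 1.4 kcal/mol of the barrier at ωB97M-V/def2-TZVP in eight of ten or more of these steps. This step's own sum, 65.8 kcal/mol, misses its barrier at ωB97M-V/def2-TZVP by 0.3 kcal/mol: within the allowance; without the median added the miss is 0.2 kcal/mol; this step is itself among the 189 steps counted.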